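In `c1ccc([C@@H:5]([O:3][CH:9]=[CH2:8])[CH:1]=[CH2:4])nc1` the carbon C5 carries three groups besides its hydrogen: a pyridyl ring joined next to the ring nitrogen, the vinyl group C1-C4, and the oxygen O3, which in turn bears a second vinyl group, C9-C8. The two terminal methylene carbons, C4 and C8, thus sit at the ends of a chain of six atoms that runs C4, C1, C5, O3, C9, C8. The product `c1ccc(/[CH:5]=[CH:1]\[CH2:4][CH2:8][CH:9]=[O:3])nc1` shows what becomes of that chain. C8-C4 forms and O3-C5 breaks. C9-O3 rises to a double bond, giving an aldehyde, and C5-C1 rises to a double bond that now stands next to the pyridyl ring. C8-C9 drops to a single bond, and C1-C4 drops to a single bond as well. At the saddle point the reacting atoms form a ring of six atoms, in a boat shape.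

The saddle point and the minima on both sides of it were optimised at B3LYP-D3(BJ)/def2-SVP in the gas phase; every other level discussed below is a single point on those structures. Two questions are then open. How high is the barrier of this rearrangement, and by how much does the number differ from one level to another? What does each level give for the reaction energy? On conventions, barriers are counted from the reactant at its lowest located minimum; unless something else is named they are given in electronic energy, in the gas phase, at B3LYP-D3(BJ)/def2-SVP.

For the geometry's own level the calculation finds a barrier in electronic energy above the reactant at its lowest located minimum at B3LYP-D3(BJ)/def2-SVP in the gas phase that comes to 28.6 kcal/mol. The step ends with a -21.2 kcal/mol reaction energy in electronic energy between the separate, relaxed molecules of the two sides at B3LYP-D3(BJ)/def2-SVP in the gas phase.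

The first single point yields a barrier in electronic energy above the reactant at its lowest located minimum at B3LYP/6-31G(d)//B3LYP-D3(BJ)/def2-SVP in the gas phase that comes to 29.4 kcal/mol. For this pair of levels, going from B3LYP-D3(BJ)/def2-SVP to B3LYP/6-31G(d)//B3LYP-D3(BJ)/def2-SVP, in electronic energy in the gas phase, moves the barrier, counted from the reactant at its lowest located minimum, by 0.8 kcal/mol, which counts as about the same. The accompanying value is a -22.4 kcal/mol reaction energy in electronic energy between the separate, relaxed molecules of the two sides at B3LYP/6-31G(d)//B3LYP-D3(BJ)/def2-SVP in the gas phase.

The next level in the series returns a barrier in electronic energy above the reactant at its lowest located minimum at PBE0-D3(BJ)/def2-TZVP//B3LYP-D3(BJ)/def2-SVP in the gas phase that comes to 31.9 kcal/mol. Here going from B3LYP-D3(BJ)/def2-SVP to PBE0-D3(BJ)/def2-TZVP//B3LYP-D3(BJ)/def2-SVP, in electronic energy in the gas phase, raises the barrier, counted from the reactant at its lowest located minimum, by 3.3 kcal/mol. Alongside it stands a -21.0 kcal/mol reaction energy in electronic energy between the separate, relaxed molecules of the two sides at PBE0-D3(BJ)/def2-TZVP//B3LYP-D3(BJ)/def2-SVP in the gas phase.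

Three further single points share one functional and differ in basis set. With the basis set of the geometry, the result is a barrier in electronic energy above the reactant at its lowest located minimum at ωB97X-D/def2-SVP//B3LYP-D3(BJ)/def2-SVP in the gas phase that comes to 37.4 kcal/mol, and going from B3LYP-D3(BJ)/def2-SVP to ωB97X-D/def2-SVP//B3LYP-D3(BJ)/def2-SVP, in electronic energy in the gas phase, raises the barrier, counted from the reactant at its lowest located minimum, by 8.8 kcal/mol. The second of the three has a barrier in electronic energy above the reactant at its lowest located minimum at ωB97X-D/def2-TZVP//B3LYP-D3(BJ)/def2-SVP in the gas phase that comes to 36.3 kcal/mol, and going from B3LYP-D3(BJ)/def2-SVP to ωB97X-D/def2-TZVP//B3LYP-D3(BJ)/def2-SVP, in electronic energy in the gas phase, raises the barrier, counted from the reactant at its lowest located minimum, by 7.7 kcal/mol. The third comes out with a barrier in electronic energy above the reactant at its lowest located minimum at ωB97X-D/6-311+G(d,p)//B3LYP-D3(BJ)/def2-SVP in the gas phase that comes to 35.5 kcal/mol, and going from B3LYP-D3(BJ)/def2-SVP to ωB97X-D/6-311+G(d,p)//B3LYP-D3(BJ)/def2-SVP, in electronic energy in the gas phase, raises the barrier, counted from the reactant at its lowest located minimum, by 6.9 kcal/mol. The reaction energies of these three, in the same sequence, are a -21.6 kcal/mol reaction energy in electronic energy between the separate, relaxed molecules of the two sides at ωB97X-D/def2-SVP//B3LYP-D3(BJ)/def2-SVP in the gas phase, a -20.5 kcal/mol reaction energy in electronic energy between the separate, relaxed molecules of the two sides at ωB97X-D/def2-TZVP//B3LYP-D3(BJ)/def2-SVP in the gas phase and a -21.3 kcal/mol reaction energy in electronic energy between the separate, relaxed molecules of the two sides at ωB97X-D/6-311+G(d,p)//B3LYP-D3(BJ)/def2-SVP in the gas phase.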